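`c1(C(C)(C)C)cc(C)c2nc([nH]c2[c:4]1[O-:9])C(F)(F)F.c1(ccc(F)cc1)[CH2:1][Br:3]`

The two bonds to read off the drawing are O9-C1 and C1-Br3: `c1(C(C)(C)C)cc(C)c2nc([nH]c2[c:4]1[O-:9])C(F)(F)F.c1(ccc(F)cc1)[CH2:1][Br:3]>>[O:9]([c:4]1c2c(c(cc1C(C)(C)C)C)nc(C(F)(F)F)[nH]2)[CH2:1]c1ccc(cc1)F.[Br-:3]`. O9-C1 forms and C1-Br3 breaks. The drawing shows an SN2 attack on an alkyl halide by an aryloxide.

What sits around these atoms? In the substrate, O9 is drawn with a minus sign and is bonded to the ring carbon C4. One neighbour of C4 bears a tert-butyl group. The other neighbour is a ring-fusion carbon joined to the ring nitrogen that bears hydrogen, and the five-membered ring carries a trifluoromethyl group. In the fluorobenzyl bromide, C1 is a methylene carbon between Br3 and a benzene ring, with fluorine at the opposite corner of that ring.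

So the open questions are plain ones. How far apart are O9 and C1 in the transition state, and how long is C1-Br3 there? How straight is the line through the three reacting atoms? And how large is the barrier?

The reactant has C1-Br3 at 1.98 Å at the path's reactant end. The saddle point shows an O9-C1 distance of 2.08 Å and C1-Br3 at 2.46 Å in the transition structure. The product has O9-C1 measuring 1.45 Å at the product end. As for the line through the reacting atoms, the computed geometry has O9-C1-Br3 at 163° at the saddle.

Lengths are one measure of a bond, and bond orders are another; charges and Wiberg bond orders are from GFN2-xTB. The saddle point carries a bond order of 0.29 for O9-C1 at the saddle and a bond order of 0.47 for C1-Br3. The drawing shows C4-O9 as a single bond on both sides, so what does the calculation say of it? It comes out with a bond order of 1.28 for C4-O9.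

Which partner gives electrons? The substrate has given up charge at the saddle point, and the fluorobenzyl bromide has taken up charge at the transition state.

That leaves the height of the step. OrbMol v2 (a neural network potential) provided energies and coordinates. For the energy, the scale is gas-phase electronic energy, from the two partners' complex, unless noted. This step has a barrier of 15.5 kcal/mol. The barrier belongs to a single initial conformer. The potential aims to copy ωB97M-V in def2-TZVPD.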